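On seeing `O=[C:7]=[CH2:6].C=C=N[CH:3]=C>>C=C=N[C:3](=C)[C:7](=O)[CH3:6]`, the forecaster thought of a four-centre group transfer. Partner A is `C=C=N[CH:3]=C`, which bears C3 and H3, and partner B is `[CH2:6]=[C:7]=O`, which bears C6 and C7. The drawing shows what has to happen. C7-C3 forms, C6-H3 forms, and C3-H3 breaks. C6-C7 drops to a single bond. The reacting atoms C3, C7, C6 and H3 form a ring of four atoms at the transition state.

The forecaster pictured one concerted move, in which C7 would bond to C3 and H3 would cross from C3 to C6. It reasoned that the hydrogen would sit bent between two carbons, only partly bonded to each, and that this arrangement should be awkward. Some help should come from the electrophilic ketene carbon C7 and from the nitrogen on C3. Still, the forecaster judged that breaking a vinylic carbon-hydrogen bond in a four-centre array would be costly. For the moving hydrogen, the forecaster expected a spot roughly midway between its two carbons, and slightly closer to C3. The forecaster argued that a large driving force would meet a large built-in cost, and that this balance should give a central transition state. It concluded with one figure for the barrier and one length for each carbon-hydrogen contact.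

Now to what the computed path shows, starting with the energy. Here barriers are counted from the separated molecules; unless something else is named they are given in electronic energy, in the gas phase, at ωB97M-V/def2-TZVP//B3LYP-D3(BJ)/def2-SVP. The climb for this hydrogen shift comes out as a barrier in electronic energy above the separated molecules at ωB97M-V/def2-TZVP//B3LYP-D3(BJ)/def2-SVP in the gas phase that comes to 59.1 kcal/mol. The blind forecast of 47.0 kcal/mol for the barrier in electronic energy above the separated molecules at ωB97M-V/def2-TZVP//B3LYP-D3(BJ)/def2-SVP in the gas phase was 12.1 kcal/mol too low.

Next comes the geometry of the saddle point, which has a single imaginary frequency of 1492i cm-1. H3 starts out on C3 with a C3-H3 distance of 1.09 Å at the reactant end of the path. In the optimised saddle point, the bond being given up stands at a C3-H3 distance of 1.35 Å at the transition state. The forecast of 1.35 Å for C3-H3 was exactly right, which counts as a hit. On the receiving carbon, H3 ends up with a C6-H3 distance of 1.10 Å at the product end of the path. The structure at the saddle point has a C6-H3 distance of 1.63 Å at the transition state. The forecast of 1.45 Å for C6-H3 was 0.18 Å too short. The new carbon-carbon bond comes with a C7-C3 distance of 1.77 Å, and the finished product has a C7-C3 distance of 1.51 Å at the product end of the path.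

The imaginary mode tells which atoms are moving at the top of the climb. Of the stretching of the three forming and breaking bonds in the imaginary mode, C3-H3 makes up 60%. The hydrogen's other contact is next: of the stretching of the three forming and breaking bonds in the imaginary mode, C6-H3 makes up 39%. For the new carbon-carbon bond, of the stretching of the three forming and breaking bonds in the imaginary mode, C7-C3 makes up 1%.

Electrons are the next question, and here charges are IAO charges and bond orders are Wiberg bond orders in the IAO basis, at B3LYP-D3(BJ)/def2-SVP. Between the two molecules, the orbitals stand like this: the gap from the HOMO of partner A to the LUMO of partner B at B3LYP-D3(BJ)/def2-SVP, 5.1 eV, is smaller than the gap from the HOMO of partner B to the LUMO of partner A at B3LYP-D3(BJ)/def2-SVP, 5.7 eV. On the flow of charge, partner A has given up 0.21 e of charge at the transition state, and partner B has taken up 0.21 e of charge at the transition state. For the moving hydrogen, the path opens with H3 with a charge of 0.15 e at the reactant end of the path and arrives at H3 with a charge of 0.26 e at the transition state. The receiving carbon opens with C6 with a charge of -0.53 e at the reactant end of the path and arrives at C6 with a charge of -0.46 e at the transition state.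

How far has each bond come at the top? The saddle point carries a C6-H3 bond order of 0.27, a C7-C3 bond order of 0.58 and a C3-H3 bond order of 0.41. The old ketene link stands at a C6-C7 bond order of 1.35. In terms of progress, C7-C3 has made 59% of its change in bond order, and C3-H3 has made 56% of its change in bond order. For the bond that receives the hydrogen, C6-H3 has made 29% of its change in bond order. Comparing the three, at the transition state, C7-C3 is further along than C6-H3, and at the transition state, C3-H3 is further along than C6-H3. As for the remaining pair, C7-C3 and C3-H3 are about equally far along at the transition state. Over the whole path, along the path the bonds change in one stage. The three forming and breaking bonds have made 48% of their change in bond order on average at the transition state. The blind forecast that the transition state would be central holds: this is a central transition state.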